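`O=C1CC[N+:6](=[CH2:5])[N-:3]1.CC(C)(C)[C:1]#[CH:2]>>CC(C)(C)[C:1]1=[CH:2][N:3]2C(=O)CC[N:6]2[CH2:5]1`

`O=C1CC[N+:6](=[CH2:5])[N-:3]1.C[Si](C)(C)[C:1]#[CH:2]>>C[Si](C)(C)[C:1]1=[CH:2][N:3]2C(=O)CC[N:6]2[CH2:5]1`

Each of the two reactions drawn here, read from left to right, is a 1,3-dipolar cycloaddition of an azomethine imine to an alkyne.

Both reactions use the same azomethine imine: a five-membered ring of N3, N6, two methylene carbons and a carbonyl carbon, with the carbonyl carbon bonded to N3. N3 carries the negative charge and N6 the positive one, and N6 also holds an outer methylene carbon, C5, by a double bond. The other partner in each reaction is a terminal alkyne, with C1 triple-bonded to C2 and one hydrogen on C2. The bond changes are also the same in both. Two new bonds form: C5-C1 and N3-C2. No bond breaks. C5-N6 drops to a single bond, and C1-C2 drops to a double bond. The one thing changed is the group on C1. In the tert-butyl member, C1 carries a tert-butyl group through its central carbon; in the trimethylsilyl member, it carries a trimethylsilyl group through silicon. C1 is itself a reacting atom: it gains the bond to C5. Each product has a new five-membered ring of C1, C2, N3, N6 and C5, fused to the old ring at the nitrogen-nitrogen bond, with the changed group on C1 and hydrogen on C2.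

A gap is called only where it is larger than 1.0 kcal/mol; both kinds of energy are computed on one set of geometries, optimised at B3LYP-D3(BJ)/def2-SVP, with the harmonic frequencies from there; the numbers compared are barriers at B3LYP-D3(BJ)/def2-SVP in the gas phase; either member's barrier starts from the separated molecules; 298.15 K and 1 atm, ideal gas, are the conditions of the free energies; the free energy, unlike the electronic energy, counts that two separate molecules give up free motion to reach one saddle point.

In electronic energy the calculation gives 7.2 kcal/mol for the tert-butyl member and 3.6 kcal/mol for the trimethylsilyl member; the trimethylsilyl member's is the lower by 3.6 kcal/mol.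

The tert-butyl member comes to a barrier of 21.2 kcal/mol in free energy, the trimethylsilyl member to one of 17.7 kcal/mol: the two lie 3.5 kcal/mol apart, and the trimethylsilyl member has the lower barrier.

Going from electronic energy to free energy, the barrier of the tert-butyl member moves by +14.0 kcal/mol, that of the trimethylsilyl member by +14.1 kcal/mol; the gap, the trimethylsilyl member's barrier less the tert-butyl member's, goes from -3.6 kcal/mol to -3.5 kcal/mol: a move of 0.1 kcal/mol.

Over 147 counted pairs, made of 168 reactions of this class, 13.7 kcal/mol is the median size of a barrier's move and 0.6 kcal/mol that of a gap's; eight of ten gaps move by 1.0 kcal/mol or less; taken over the 103 pairs whose gap is called in electronic energy: the same order in free energy in 92, the other order in none, too close to call in 11; this pair is one of those counted.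

Turning to a further pair of the class, the gap in electronic energy stands for the gap in free energy, give or take 1.0 kcal/mol in eight cases of ten; against a gap's 0.6 kcal/mol, a barrier's own median move is 13.7 kcal/mol: twice as much or more; these numbers are on the change of the kind of energy alone, not on how true the harmonic treatment is.

For this pair the gap's move is 0.1 kcal/mol: within the 1.0 kcal/mol that covers eight cases of ten; the trimethylsilyl member has the lower barrier in electronic energy and in free energy alike: the order holds.

How often such an estimate holds was counted on some computed cases of the class; for further cases it may hold less often.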